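Read the drawing: `CC(=O)N(C)[C@@H]1C[C@H:5]2[CH:7]=[CH:2][C@@H:3]1[N:6]=[N:4]2>>CC(=O)N(C)[C@@H]1C[CH:5]=[CH:7][CH:2]=[CH:3]1.[N:4]#[N:6]`. On the left, C3 and C5 are the two bridgeheads of a bicycle. N6 sits on C3 and N4 sits on C5, and the double bond N4-N6 joins them. Beside C3 stands the ring carbon that carries the amide group, with a methyl and an acetyl on its nitrogen; beside C5 stands a methylene. The remaining bridge is the double bond C2-C7, with C2 on C3 and C7 on C5.

What must change to reach the right-hand side? Two bonds break, C5-N4 and N6-C3. C5-C7 rises to a double bond, C3-C2 rises to a double bond, N4-N6 rises to a triple bond, and C2-C7 drops to a single bond. The two nitrogens leave as a molecule of their own, and six carbons stay in the ring.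

As drawn, from left to right, this step is a retro-Diels-Alder loss of dinitrogen from the bicyclic adduct of an azine and an alkene.

How high is the barrier, and how much of any figure belongs to the level? What is there to go on? The saddle point and the minima on both sides were optimised at B3LYP-D3(BJ)/def2-SVP, and every further level here is a single point on those geometries. The level here is B3LYP-D3(BJ)/def2-SVP in the gas phase and the kind of energy electronic energy, save where another is named; a barrier is measured from the reactant at its lowest located minimum. The calculation places the saddle point at an 8.3 kcal/mol barrier at B3LYP-D3(BJ)/def2-SVP in the gas phase, in electronic energy, above the reactant at its lowest located minimum. For the whole step it has a -36.0 kcal/mol reaction energy at B3LYP-D3(BJ)/def2-SVP in the gas phase, in electronic energy, between the separate, relaxed molecules of the two sides.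

Can one figure be trusted alone? Take B3LYP/6-31G(d) next. Its single points yield a 7.3 kcal/mol barrier at B3LYP/6-31G(d)//B3LYP-D3(BJ)/def2-SVP in the gas phase, in electronic energy, above the reactant at its lowest located minimum. The whole step carries a -39.3 kcal/mol reaction energy at B3LYP/6-31G(d)//B3LYP-D3(BJ)/def2-SVP in the gas phase, in electronic energy, between the separate, relaxed molecules of the two sides. Set against B3LYP-D3(BJ)/def2-SVP, B3LYP/6-31G(d)//B3LYP-D3(BJ)/def2-SVP moves the barrier, counted from the reactant at its lowest located minimum, by 1.0 kcal/mol, which counts as about the same, both in electronic energy in the gas phase.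

What does PBE0-D3(BJ)/def2-SVP say of this saddle point? The climb comes out as a 12.1 kcal/mol barrier at PBE0-D3(BJ)/def2-SVP//B3LYP-D3(BJ)/def2-SVP in the gas phase, in electronic energy, above the reactant at its lowest located minimum. For the two sides there stands a -27.8 kcal/mol reaction energy at PBE0-D3(BJ)/def2-SVP//B3LYP-D3(BJ)/def2-SVP in the gas phase, in electronic energy, between the separate, relaxed molecules of the two sides. Set against B3LYP-D3(BJ)/def2-SVP, PBE0-D3(BJ)/def2-SVP//B3LYP-D3(BJ)/def2-SVP raises the barrier, counted from the reactant at its lowest located minimum, by 3.8 kcal/mol, both in electronic energy in the gas phase.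

One question remains open: what does ωB97M-V/def2-TZVP give? The single points there yield a 12.2 kcal/mol barrier at ωB97M-V/def2-TZVP//B3LYP-D3(BJ)/def2-SVP in the gas phase, in electronic energy, above the reactant at its lowest located minimum. The whole step comes to a -39.1 kcal/mol reaction energy at ωB97M-V/def2-TZVP//B3LYP-D3(BJ)/def2-SVP in the gas phase, in electronic energy, between the separate, relaxed molecules of the two sides. Set against B3LYP-D3(BJ)/def2-SVP, ωB97M-V/def2-TZVP//B3LYP-D3(BJ)/def2-SVP raises the barrier, counted from the reactant at its lowest located minimum, by 3.9 kcal/mol, both in electronic energy in the gas phase.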